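`Fc1cc(F)cc(S[C:9]([O:6][CH2:1][CH:8]=[CH2:5])=[S:3])c1`

The forecaster's first thought went straight to the group at C9 in this step: `Fc1cc(F)cc(S[C:9]([O:6][CH2:1][CH:8]=[CH2:5])=[S:3])c1>>Fc1cc(F)cc(S[C:9](=[O:6])[S:3][CH2:5][CH:8]=[CH2:1])c1`. The step drawn here, read from left to right, is a concerted [3,3] rearrangement of an O-allylic thiono compound to the S-allylic thiolo compound. Look at C9 with me. On the left it carries S3 as a double-bonded sulfur and O6 as a single-bonded oxygen, and on the right those two roles are swapped. The new bond is S3-C5, and O6-C1 breaks. C1-C8 rises to a double bond and C8-C5 drops to a single bond. Follow the atoms S3, C9, O6, C1, C8 and C5 with your finger, and you have the chain along which all of this runs. The aryl group with its two fluorines hangs on the other sulfur at C9, and no bond to it changes as drawn.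

What did the forecaster make of that swap? It reasoned that a strong carbonyl would replace a weaker thiocarbonyl, and that the step would be strongly exothermic. From that driving force it expected a fairly early transition state. The breaking O6-C1 should be only modestly stretched there, and the forming S3-C5 should still be long. The forecaster reasoned that the large radius of sulfur would also keep S3-C5 long. And the barrier? The forecaster assumed that the two fluorines would help the alkene end attack sulfur, but it probably had the polarity backwards, as the thiocarbonyl sulfur is usually the nucleophile in such shifts. It judged that mild heating should be enough for this shift. Then the forecaster guessed one figure for the barrier and one length for each of those two bonds.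

Now open the calculation, and start at the saddle point. The reacting atoms there form a ring of six atoms, in a chair. The optimised structure has a single imaginary frequency of 371i cm-1, and the path has a single stage.

How far has the breaking bond stretched? The path starts at an O6-C1 distance of 1.45 Å at the reactant end of the path and reaches an O6-C1 distance of 1.91 Å at the transition state. On that carbon-oxygen distance, the forecast of 1.92 Å for O6-C1 is 0.01 Å longer than the calculated value and counts as a hit. And the forming bond? Its destination is an S3-C5 distance of 1.85 Å at the product end of the path, and the saddle point holds an S3-C5 distance of 2.69 Å at the transition state. The forecast of 2.50 Å for S3-C5 is 0.19 Å shorter than the calculated value.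

Distances are one way to read the ring, and bond orders are another. The bond orders are of Wiberg's kind, in the IAO basis and the charges are IAO charges, at B3LYP-D3(BJ)/def2-SVP. For the two bonds you have been watching, the saddle point has S3-C5 with a bond order of 0.25 at the transition state and O6-C1 with a bond order of 0.42. Around C9 you read C9-O6 with a bond order of 1.42 and S3-C9 with a bond order of 1.44. Along the allyl chain you read C1-C8 with a bond order of 1.33 and C8-C5 with a bond order of 1.62.

What do the charges do along the way? Compare O6 with a charge of -0.32 e at the reactant end of the path with O6 with a charge of -0.38 e at the transition state. For the alkene end, set C5 with a charge of -0.27 e at the reactant end of the path beside C5 with a charge of -0.19 e at the transition state.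

Which bond carries the motion across the saddle? O6-C1 makes up 78% of the stretching of the two forming and breaking bonds in the imaginary mode, and S3-C5 makes up 22% of the stretching of the two forming and breaking bonds in the imaginary mode. And how far has each bond come? S3-C5 has covered 25% of the way to its product bond order at the transition state, and O6-C1 has covered 52% of the way to its product bond order. At the transition state, O6-C1 is further along than S3-C5. On average the two forming and breaking bonds stand at 39% of their change in bond order at the transition state. Where does that put the saddle point on the path? The blind forecast that the transition state would be early holds: the saddle point is early.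

Now the energy. The level is ωB97M-V/def2-TZVP//B3LYP-D3(BJ)/def2-SVP in the gas phase and the energies are given in free energy (harmonic, 1 atm), unless something else is named; a barrier is counted from the reactant at its lowest located minimum. Overall the step comes with a reaction energy of -15.0 kcal/mol in free energy (harmonic, 1 atm) between the separate, relaxed molecules of the two sides at ωB97M-V/def2-TZVP//B3LYP-D3(BJ)/def2-SVP in the gas phase.

What does a surrounding medium do to the climb? Going from the gas phase to a conductor-like polarizable continuum model of toluene at B3LYP-D3(BJ)/def2-SVP, in electronic energy, lowers the barrier, counted from the reactant at its lowest located minimum, by 1.1 kcal/mol. Going from the gas phase to a conductor-like polarizable continuum model of acetonitrile at B3LYP-D3(BJ)/def2-SVP, in electronic energy, lowers the barrier, counted from the reactant at its lowest located minimum, by 2.0 kcal/mol.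

So how high is the climb across the different functionals? With the saddle point and the minima on both sides kept as optimised at B3LYP-D3(BJ)/def2-SVP, the barrier in free energy (harmonic, 1 atm) above the reactant at its lowest located minimum in the gas phase comes to 24.0 kcal/mol at B3LYP-D3(BJ)/def2-SVP, 29.4 kcal/mol at M06-2X/6-31G(d), 27.3 kcal/mol at PBE0-D3(BJ)/def2-SVP, 28.4 kcal/mol at ωB97X-D/6-311+G(d,p) and 28.8 kcal/mol at ωB97M-V/def2-TZVP. The blind forecast of 25.0 kcal/mol for the barrier in free energy (harmonic, 1 atm) above the reactant at its lowest located minimum at ωB97M-V/def2-TZVP//B3LYP-D3(BJ)/def2-SVP in the gas phase lies 3.8 kcal/mol under the calculated value.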